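`C=C[C:6]#[N+:9][O-:4].c1coc([CH:8]=[O:1])n1`

A vinyl group sits on C6 and an oxazole ring sits on C8 in the reaction as drawn: `C=C[C:6]#[N+:9][O-:4].c1coc([CH:8]=[O:1])n1>>C=C[C:6]1=[N:9][O:4][C@@H:8](c2ncco2)[O:1]1`. The step drawn here, read from left to right, is a 1,3-dipolar cycloaddition of a nitrile oxide to a carbonyl group. The left side holds two molecules. In the nitrile oxide `C=C[C:6]#[N+:9][O-:4]`, C6 carries the vinyl group and is triply bonded to N9; N9 has a formal positive charge, and O4, bonded to N9, has a formal negative charge. The aldehyde `[O:1]=[CH:8]c1ncco1` has C8 double-bonded to O1, and C8 also bears one hydrogen and the oxazole ring, joined through the ring carbon that lies between the ring oxygen and the ring nitrogen. The right side holds one molecule, `C=C[C:6]1=[N:9][O:4][C@@H:8](c2ncco2)[O:1]1`, which has no formal charges. Two bonds are new there: C6-O1 forms and O4-C8 forms. They close a ring of five atoms: C6, N9, O4, C8 and O1. No bond breaks as drawn. O1-C8 drops to a single bond, and C6-N9, triple on the left, is drawn double on the right. C6 now bears the vinyl group, O1 and N9. C8 now bears O1, O4, its hydrogen and the oxazole ring, and it is drawn as a stereocentre. The energies are electronic, in the gas phase; both levels are run on one set of geometries, from B3LYP-D3(BJ)/def2-SVP; each reaction energy is taken between the separate, relaxed molecules of the two sides. From B3LYP-D3(BJ)/def2-SVP to ωB97M-V/def2-TZVP this step's reaction energy goes from -30.8 kcal/mol to -39.7 kcal/mol: the reaction energy shifts by -8.9 kcal/mol. In this class, with 73 steps counted, shifts run from -9.0 kcal/mol to -6.8 kcal/mol in eight cases of ten, with a median of -7.9 kcal/mol; this step, one of those counted, lies inside that span. Given a further step of the class, its reaction energy at B3LYP-D3(BJ)/def2-SVP less 7.9 kcal/mol stands for the one at ωB97M-V/def2-TZVP, with a margin of 1.1 kcal/mol, that span's farthest reach from its median; it is the shift's spread that the margin measures: how near either level comes to the true value is another matter. Applied to this step, the rule turns -30.8 kcal/mol into -38.7 kcal/mol (less 7.9 kcal/mol); the value computed at ωB97M-V/def2-TZVP is -39.7 kcal/mol, 1.0 kcal/mol away, inside the margin.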